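`[CoH:4]<-1(<-[CH2:3]=[CH:1]1c1cn([C@@H]2C[C@@H]([C@H](OC2)CO)O)c(=O)[nH]c1=O)(<-[C-]#[O+])(<-[C-]#[O+])<-[C-:5]#[O+]`

We begin with what stays the same on both sides of the step: the uracil ring on C1, the six-membered oxygen ring on its ring nitrogen with the hydroxyl and hydroxymethyl groups, and the metal itself, Co4. Here is the step as we put it on the board: `[CoH:4]<-1(<-[CH2:3]=[CH:1]1c1cn([C@@H]2C[C@@H]([C@H](OC2)CO)O)c(=O)[nH]c1=O)(<-[C-]#[O+])(<-[C-]#[O+])<-[C-:5]#[O+]>>[Co:4](<-[C-]#[O+])(<-[C-]#[O+])(<-[C-:5]#[O+])[CH2:3][CH2:1]c1c(=O)[nH]c(n(c1)[C@@H]1C[C@@H]([C@@H](CO)OC1)O)=O`. As drawn, the step is an insertion of an alkene into a cobalt-hydrogen bond that gives the linear alkyl. First, a word on the notation. Arrows in the drawing mark ligand atoms that lend electrons to the metal, and arrows from neighbouring carbons stand for one side-on hold. In the starting complex Co4 holds three carbon monoxide ligands, and we also find H4 and the alkene of C1 and C3 on the metal. All three points were treated with paired spins, as a singlet. Behind both geometries and energies stands a neural network potential named OrbMol v2; OrbMol v2 approximates ωB97M-V/def2-TZVPD, and a small network trained at this level on similar steps corrected energies and geometries alike. At the start C5 stands opposite H4 on Co4, and at the end it stands beside H4. Forms with the ligands rearranged were not computed, and no other reactive group of the molecule was tested.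

The forecaster had the structures, the type of step, the method and a remark on the start, and no number. The forecaster read the start as a metal with H4 opposite carbonyl C5 and the alkene lying in one plane with the remaining carbonyls, and it reasoned that the alkene had to turn about its bond to the metal before H4 could move. It judged that this turn cost part of the barrier, as it weakened the donation of electrons back from the metal into the alkene. It reasoned that the good acceptor opposite H4 left the hydride reactive and ready to migrate. It expected the transfer itself to be easy, as hydrogen moves with a nondirectional orbital and bonds between first-row metals and hydrogen are weak, yet it noted that C1 carried the bulky ring and that the electron-rich ring lost its conjugation with the alkene on insertion, which raised both the barrier and the end energy a little. It therefore settled on a moderate barrier. The forecaster pictured the product as an electron-poor alkyl relieved only by an agostic contact, and it judged that the new metal-carbon and carbon-hydrogen bonds offset what was lost, leaving a slightly uphill step. For the saddle point it expected a tight three-centred arrangement, with H4 still firmly on the metal.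

Now we open the calculation and put the energies on the board first. Numbers mean gas-phase electronic energy, counted from the starting minimum. We find an activation barrier of 11.7 kcal/mol. One initial conformer lies behind the barrier. The guess for the barrier, 11.0 kcal/mol, came out 0.7 kcal/mol too low. The second minimum sits 3.9 kcal/mol above the first, and that leaves 7.8 kcal/mol for the reverse step. The guess for end minus start, 3.0 kcal/mol, ended up 0.9 kcal/mol too low. Electronic energies include no zero-point energy, and a hydrogen moves in this step.

How far along is H4 at the top of the barrier? At the top of the barrier C1-H4 is 1.57 Å, in the final form 1.16 Å. The guess for C1-H4 in the transition structure, 1.66 Å, proved 0.09 Å too long. And what does H4 keep on the metal side? Co4-H4 runs from 1.47 Å in the starting form to 1.50 Å at the top of the barrier and to 1.80 Å in the final form. The forecast of 1.56 Å for Co4-H4 in the transition structure lay 0.06 Å too long. What about the hold of Co4 on C1? In the starting form Co4-C1 is 2.10 Å, at the top of the barrier 2.12 Å, in the final form 2.26 Å. What happens to the alkene carbons C1 and C3? C1-C3 is 1.39 Å in the starting form, 1.41 Å at the top of the barrier and 1.51 Å in the final form, and Co4-C3 is 2.05 Å at the top of the barrier and 1.96 Å in the final form. What does carbonyl C5 do on the metal? In the starting form Co4-C5 is 1.84 Å, at the top of the barrier 1.79 Å, in the final form 1.79 Å. What do the angles around the moving hydrogen look like? The angle Co4-H4-C1 is 87° at the top of the barrier, and at the top of the barrier the angle C3-Co4-H4 comes to 83°. How does the alkene sit on its way through? The alkene starts turned across the bond from Co4 to H4 and has not fully lined up at the transition state. And where does the metal end up with respect to the new bond? C1-H4 forms while Co4-H4 and Co4-C1 turn into an agostic contact. The drawing omits it, but at the end H4 and C1 are still held by Co4, an agostic contact. The calculation did not choose which carbon ends on cobalt; the drawing set it.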